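Let us stand at the reactant end, where every bond is still as drawn. On the left of the board we have `C/[N+:5]([O-:9])=[CH:2]/c1ccc(F)cc1`. C2 carries one hydrogen and the fluorophenyl ring, and it is drawn with a double bond to N5. N5 bears the methyl group and a formal positive charge, and O9 beside it bears the formal negative charge. On the right we have `FC(F)(F)[C:8]#[CH:7]`. C7 is the end of the triple bond that carries the hydrogen, and C8 is the end that carries the trifluoromethyl group.

Now the product, `C[N:5]1[O:9][CH:7]=[C:8](C(F)(F)F)[C@@H:2]1c1ccc(F)cc1`. It holds a ring of five atoms, namely C2, N5, O9, C7 and C8. Two bonds form: C2-C8 is a new bond, and O9-C7 is a new bond. C2-N5 drops to a single bond. Of the triple bond between C8 and C7, a double bond is what the drawing keeps. N5 and O9 end up without formal charges.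

What do we want to know? Where on the way does the transition state lie? How high is it? How long are the two new bonds midway, and how long are they at the end? And does anything interrupt the way?

We need two conventions for that. For the bonds, by bond order is meant the Wiberg bond order in the IAO basis, by charge the IAO charge. For the heights, energies are given in electronic energy at B3LYP-D3(BJ)/def2-SVP in the gas phase, unless something else is named, and a barrier is counted from the complex of the two partners.

We begin with the outline of the whole way: the path has a single stage. The reacting atoms form a ring of five atoms at the transition state, the same five atoms we just named in the product.

Next we ask where the top stands. In the calculation, the transition state comes at 41% of the stretch of the path in which the bonds change. As for its character, judged by how far the bond changes have come, the transition state is early.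

Then the height. The path's own top amounts to a barrier in electronic energy above the complex of the two partners at B3LYP-D3(BJ)/def2-SVP in the gas phase that comes to 14.3 kcal/mol. On the same geometry, the second treatment yields a barrier in electronic energy above the complex of the two partners at ωB97M-V/def2-TZVP//B3LYP-D3(BJ)/def2-SVP in the gas phase that comes to 16.4 kcal/mol.

Now we walk on and stop in the middle of the stretch. There we look at the two gaps that have to close, one between the two carbons and one between the oxygen and the carbon bearing the hydrogen. The computed structure shows this: 50% into the stretch of the path in which the bonds change, the electronic energy at B3LYP-D3(BJ)/def2-SVP in the gas phase stands at 13.4 kcal/mol above the complex of the two partners; C2-C8 is 2.18 Å long (bond order 0.39), O9-C7 is 1.89 Å long (0.50).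

How does each new bond stand against its own midpoint? For the carbon-carbon contact, C2-C8 is half changed at 57% of the stretch of the path in which the bonds change. For the oxygen-carbon contact, O9-C7 is half changed at 54% of that stretch.

What remains is the product end. We look at the same two distances again, and at where the energy stands once the ring is closed. Here the optimised path has the following: 98% into the stretch of the path in which the bonds change, the electronic energy at B3LYP-D3(BJ)/def2-SVP in the gas phase stands at 30.0 kcal/mol below the complex of the two partners; C2-C8 is 1.60 Å long (bond order 0.92), O9-C7 is 1.38 Å long (1.06).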